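`COC(=O)[CH:7]=[N+:2]=[N-:3].C[C:8]#[CH:9]>>COC(=O)[C@H:7]1[N:2]=[N:3][C:8](C)=[CH:9]1`

`COC(=O)[CH:7]=[N+:2]=[N-:3].c1ccc([C:8]#[CH:9])nc1>>COC(=O)[C@H:7]1[N:2]=[N:3][C:8](c2ccccn2)=[CH:9]1`

One class holds both reactions shown: taken from left to right as drawn, either one is a 1,3-dipolar cycloaddition of a diazo compound to an alkyne.

The same diazo ester stands on the left-hand side of the methyl member and of the 2-pyridyl member: a chain C7, N2, N3, with the ester group and one hydrogen on C7, a formal plus charge on N2 and a formal minus charge on N3. Beside it on each left-hand side stands a terminal alkyne, with its triple bond between C8 and C9 and a hydrogen on C9. Each right-hand side is a single molecule with a ring of five atoms: C7, N2, N3, C8 and C9. Two bonds form in both members: C7-C9 joins the ester-bearing carbon to the hydrogen-bearing end of the alkyne, and N3-C8 joins the end nitrogen to the alkyne's other carbon. No link between two atoms is gone from the drawing. The drawn C7-N2 double bond drops to a single bond, the C9-C8 triple bond is a double bond in the ring, and the formal charges on N2 and N3 are absent from the right-hand side.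

The one changed group sits on C8. In the methyl member it is a methyl group; in the 2-pyridyl member it is a pyridine ring, joined through the ring carbon next to its nitrogen. On the left-hand side that group stands on an alkyne carbon, and on the right-hand side on a ring carbon bonded to N3 and C9: on both sides, directly on an atom whose bonds change.

The same structures, those optimised at B3LYP-D3(BJ)/def2-SVP, are used at both levels; which member has the lower, that is the more negative, reaction energy is said only for differences above 1.0 kcal/mol; a reaction energy is, for both members, the difference between the separate, relaxed molecules of the two sides, left-hand side subtracted from right-hand side; what is compared throughout is the electronic reaction energy in the gas phase.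

The methyl member has a reaction energy of -42.5 kcal/mol at M06-2X/def2-TZVP, the 2-pyridyl member one of -46.6 kcal/mol; the 2-pyridyl member's reaction energy is the lower of the two, by 4.1 kcal/mol.

Taken at ωB97M-V/def2-TZVP, the reaction energy is -47.9 kcal/mol in the methyl member's case and -51.8 kcal/mol in the 2-pyridyl member's; the difference comes to 3.9 kcal/mol, and the lower value belongs to the 2-pyridyl member.

On paper, the 2-pyridyl member's reaction forwards and the methyl member's backwards add up to an exchange, whose energy is the 2-pyridyl member's reaction energy less the methyl member's.

The shifts from M06-2X/def2-TZVP to ωB97M-V/def2-TZVP are -5.4 kcal/mol (the methyl member) and -5.2 kcal/mol (the 2-pyridyl member); that takes the difference from -4.1 kcal/mol to -3.9 kcal/mol: a change of 0.2 kcal/mol.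

Within the class (566 counted pairs from 491 reactions), a pair's difference changes by a median of 0.4 kcal/mol, against 5.2 kcal/mol for a reaction energy alone, both as sizes; in eight pairs out of ten the change is 0.7 kcal/mol or less; of 446 pairs with a lower member at M06-2X/def2-TZVP, that member is still the lower at ωB97M-V/def2-TZVP in 436, the other one in none, and the call is too close in 10; this pair was itself counted for the class.

If a pair is a new one of this class, carry the difference at M06-2X/def2-TZVP over unchanged; eight times out of ten the difference at ωB97M-V/def2-TZVP lies within 0.7 kcal/mol of that; in 436 of the 446 ranked pairs the lower member stays the same; single reaction energies are shifted at least twice as much, 5.2 kcal/mol against 0.4 kcal/mol in the median; the counts compare one setting with the other and give no verdict on either level.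

Held against that rule, this pair's difference changes by 0.2 kcal/mol, within the rule's 0.7 kcal/mol; at M06-2X/def2-TZVP as at ωB97M-V/def2-TZVP, the lower reaction energy belongs to the 2-pyridyl member.

How often such an estimate holds was counted on some computed cases of the class; for further cases it may hold less often.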